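A: Here is the tert-butoxycarbonyl member as drawn, `CC(C)(C)OC(=O)[C:7]([CH2:3][O:5][CH:8]=[CH2:6])=[CH2:4]`, and here the hydroxymethyl member, `OC[C:7]([CH2:3][O:5][CH:8]=[CH2:6])=[CH2:4]`. The two differ only in the group on C7.

B: What else does C7 carry?

A: It is bonded to C3, which bears O5, and by a double bond to C4. O5 in turn bears the vinyl carbons C8 and C6.

B: And what happens to them?

A: The reaction is `CC(C)(C)OC(=O)[C:7]([CH2:3][O:5][CH:8]=[CH2:6])=[CH2:4]>>CC(C)(C)OC(=O)[C:7](=[CH2:3])[CH2:4][CH2:6][CH:8]=[O:5]`, and the hydroxymethyl member runs the same way. C6-C4 forms and O5-C3 breaks. The reacting atoms form a ring of six atoms, boat-shaped at the saddle point. C7 neither gains nor loses a bond, and its double bond moves from C4 to C3 as drawn, while C6-C8 drops to a single bond and O5-C8 rises to a double bond. The varied group stands on an atom next to C3 and C4, each of which gains or loses a bond.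

B: What would one expect from that, before any energy?

A: The forecaster reasoned that neither group should shift the barrier much by conjugation alone. It thought that any stabilisation from the ester's conjugation would largely cancel between reactant and transition state. The forecaster pictured the hydroxyl hydrogen reaching toward O5 in the boat. It expected that contact to be weak in the reactant and to be worth more at the transition state. The forecaster concluded that the hydroxymethyl member would have the lower barrier, and it judged the size of the gap as well.

B: The ordering of the two barriers?

A: Unless something else is named, an energy here is an electronic energy at ωB97M-V/def2-TZVP on geometries from B3LYP-D3(BJ)/def2-SVP in the gas phase and a barrier is counted from the reactant at its lowest located minimum. The blind forecast that the hydroxymethyl member would have the lower barrier does not hold: the barrier in electronic energy above the reactant at its lowest located minimum at ωB97M-V/def2-TZVP//B3LYP-D3(BJ)/def2-SVP in the gas phase for the tert-butoxycarbonyl member, 35.1 kcal/mol, is lower than that for the hydroxymethyl member, 36.8 kcal/mol.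

B: How far apart, then?

A: The blind forecast of 2.0 kcal/mol for the gap by which the hydroxymethyl member would lie below the other, both barriers taken in electronic energy above the reactant at its lowest located minimum at ωB97M-V/def2-TZVP//B3LYP-D3(BJ)/def2-SVP in the gas phase, came out 3.7 kcal/mol too large.

B: Stated as a plain difference between the members?

A: The calculation finds that the barrier in electronic energy above the reactant at its lowest located minimum at ωB97M-V/def2-TZVP//B3LYP-D3(BJ)/def2-SVP in the gas phase of the tert-butoxycarbonyl member lies 1.7 kcal/mol below that of the hydroxymethyl member.

B: Now the transition states. Where does each stand on its path?

A: By bond order is meant the Wiberg bond order in the IAO basis, by charge the IAO charge, at B3LYP-D3(BJ)/def2-SVP. The transition state is central in both members, and the two members are about the same in the mean share of their change in bond order that the two forming and breaking bonds have made and the charge on C6, all at the transition state.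

B: How do the two bonds stand in the hydroxymethyl member?

A: At the transition state of the hydroxymethyl member, C6-C4 is less advanced than O5-C3.

B: And how evenly do the bonds change across the pair?

A: The synchronicity at the transition state of the hydroxymethyl member, 0.65, is smaller than that at the transition state of the tert-butoxycarbonyl member, 0.84.

B: C3 loses O5 and C4 gains C6. What sits on those atoms?

A: Across the breaking bond, the charge on O5 at the transition state of the hydroxymethyl member, -0.43 e, is more negative than that at the transition state of the tert-butoxycarbonyl member, -0.40 e, and the charge on C3 at the transition state of the tert-butoxycarbonyl member, -0.09 e, is more positive than that at the transition state of the hydroxymethyl member, -0.12 e. At the carbon taking up C6, the charge on C4 at the transition state of the hydroxymethyl member, -0.22 e, is more negative than that at the transition state of the tert-butoxycarbonyl member, -0.19 e.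

B: Where does the step end?

A: The reaction energy in electronic energy between the reactant and the product, each at its lowest located minimum at ωB97M-V/def2-TZVP//B3LYP-D3(BJ)/def2-SVP in the gas phase for the hydroxymethyl member, -19.1 kcal/mol, and that for the tert-butoxycarbonyl member, -18.1 kcal/mol, are about the same.

B: Last, the two barriers once more, on the geometries alone?

A: The barrier in electronic energy above the reactant at its lowest located minimum at B3LYP-D3(BJ)/def2-SVP in the gas phase for the hydroxymethyl member, 30.5 kcal/mol, and that for the tert-butoxycarbonyl member, 30.5 kcal/mol, are about the same.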